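We begin with the bonds that form and break, and we put the whole step on the board: `C[C@@H](CC#CCN(C)C)[C:4](C)=[O:1].[MnH:7]<-1<-2(<-[C-:3]#[O+])(<-[C-]#[O+])<-[P](C(C)C)(CC[NH:5]1CC[P:8]2(C(C)C)C(C)C)C(C)C>>C[C@@H](CC#CCN(C)C)[C@H:4](C)[O-:1].[Mn+:7]<-1<-2(<-[C-:3]#[O+])(<-[C-]#[O+])<-[NH:5](CC[P:8]2(C(C)C)C(C)C)CC[P]1(C(C)C)C(C)C`. As the drawing has it, C4-H7 forms, and Mn7-H7 breaks. The neural network potential OrbMol v2 produced both geometries and energies. Now we read the drawing from the metal outward. In the starting complex Mn7 carries two carbon monoxide ligands and an amine pincer with two diisopropylphosphino arms. H7 rests on Mn7 and H5 rests on N5, and these are the two hydrogens we watch. On the ketone, C4 carries O1, a methyl group and a stereocentre, and that stereocentre bears a second methyl group and a chain with an alkyne and a dimethylamino group at its end. In the drawn end, C4 carries the former H7, O1 bears the negative charge and Mn7 bears the positive charge. As drawn, the step is a hydride transfer from manganese to a carbonyl carbon, which gives an ion pair. The drawing leaves us several questions, and we take them in turn. Do the two drawn molecules begin apart? At the start the two molecules make up a single complex. Which spin state do we assign? The complex was taken as a singlet throughout. What becomes of H5? H5 stays on N5, and at the end it holds O1 in an ion pair, and its own move was not followed. Does Mn7 let go of H7 completely in the second minimum? The drawing omits it, but at the end H7 is still held by Mn7 as well. What lengths can we write for the first and second minimum? Bond lengths at the start and the end are left out, as too few were checked. We move to the saddle and write down the transferring hydrogen first. At the saddle point C4-H7 comes to 1.63 Å, and at the saddle point Mn7-H7 is 1.73 Å. The angle Mn7-H7-C4 is 145° in the transition structure. Next we turn to the atoms of the ion pair. At the transition state O1···H5 measures 1.98 Å, and N5-H5 is 1.03 Å at the transition state. O1-C4 reads 1.25 Å in the transition state. The ligands on the metal go on the board as well. At the saddle point Mn7-N5 is 2.13 Å, and at the transition state Mn7-P8 stands at 2.33 Å. Mn7-C3 stands at 1.78 Å in the transition state. Now we draw the energy axis. OrbMol v2 aims to copy ωB97M-V/def2-TZVPD, and a small network trained at this level on similar steps corrected the electronic energies. Electronic energies contain no zero-point energy, and a hydrogen moves in this step. Barriers count from the starting form, as gas-phase electronic energy. Along this axis, the path crosses a saddle point 11.9 kcal/mol above the start. Only one starting arrangement and conformer of the partners was followed. The step ends 8.9 kcal/mol above its start, and from the second minimum we read a barrier that comes to 3.0 kcal/mol for the way back. This is one step of the cycle, from a complex taken as formed.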